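A: Look at the ring in `O=[C:5]1[CH2:3]/[C:7](=C/Cc2ccccc2)[O:2]1`. It has four atoms: C5, C3, C7 and O2. C5 carries an exocyclic carbonyl oxygen, C3 is a methylene, and C7 carries an exocyclic double bond to a chain that ends in a phenyl group. O2 links C5 to C7.

B: And the two sides of the step as drawn?

A: Written out, the step is `O=[C:5]1[CH2:3]/[C:7](=C/Cc2ccccc2)[O:2]1>>O=[C:5]=[O:2].C(Cc1ccccc1)=[C:7]=[CH2:3]`.

B: Then which bonds have to change?

A: C3-C5 breaks and O2-C7 breaks. C3-C7 rises to a double bond, and C5-O2 rises to a double bond. The ring opens into two separate molecules, one holding C5 and O2, the other holding C3, C7 and the chain.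

A: As drawn, from left to right, this step is a loss of carbon dioxide from a 4-alkylidene beta-lactone to an allene.

B: Where was the geometry found?

A: The saddle point and the minima on both sides were optimised at B3LYP-D3(BJ)/def2-SVP in the gas phase. Every other level is a single point on those geometries.

B: So two questions stay open. What does going to each other level do to the barrier, and how high is the barrier at each? How are the energies counted?

A: Throughout, barriers are counted from the reactant at its lowest located minimum; unless something else is named they are given in electronic energy, in the gas phase, at B3LYP-D3(BJ)/def2-SVP.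

B: Begin with the level that keeps the functional's name and swaps the basis set.

A: Here, in electronic energy in the gas phase, the change from B3LYP-D3(BJ)/def2-SVP to B3LYP-D3(BJ)/6-31G(d)//B3LYP-D3(BJ)/def2-SVP moves the barrier, counted from the reactant at its lowest located minimum, by 0.9 kcal/mol, which counts as about the same.

B: Now a level whose functional and basis set both carry other names.

A: In electronic energy in the gas phase, the change from B3LYP-D3(BJ)/def2-SVP to PBE0-D3(BJ)/def2-TZVP//B3LYP-D3(BJ)/def2-SVP raises the barrier, counted from the reactant at its lowest located minimum, by 3.1 kcal/mol.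

B: That leaves two names.

A: With the same basis set, in electronic energy in the gas phase, the change from B3LYP-D3(BJ)/def2-SVP to ωB97M-V/def2-TZVP//B3LYP-D3(BJ)/def2-SVP raises the barrier, counted from the reactant at its lowest located minimum, by 4.4 kcal/mol. For the last level in the line, in electronic energy in the gas phase, the change from B3LYP-D3(BJ)/def2-SVP to ωB97X-D/6-311+G(d,p)//B3LYP-D3(BJ)/def2-SVP raises the barrier, counted from the reactant at its lowest located minimum, by 3.2 kcal/mol.

B: And the barriers themselves, in that order?

A: In the calculation, keeping the structures of the saddle point and of the minima on both sides as B3LYP-D3(BJ)/def2-SVP gave them, the barrier in electronic energy above the reactant at its lowest located minimum in the gas phase is 44.3 kcal/mol at B3LYP-D3(BJ)/def2-SVP, 43.4 kcal/mol at B3LYP-D3(BJ)/6-31G(d), 47.4 kcal/mol at PBE0-D3(BJ)/def2-TZVP, 48.7 kcal/mol at ωB97M-V/def2-TZVP and 47.5 kcal/mol at ωB97X-D/6-311+G(d,p).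

B: What about the two sides as separate molecules, `O=C=O` and `C=C=CCc1ccccc1` against `O=C1C/C(=C/Cc2ccccc2)O1`?

A: The geometry's own level comes with a 1.6 kcal/mol reaction energy in electronic energy between the separate, relaxed molecules of the two sides at B3LYP-D3(BJ)/def2-SVP in the gas phase. Next in line stands a 3.1 kcal/mol reaction energy in electronic energy between the separate, relaxed molecules of the two sides at B3LYP-D3(BJ)/6-31G(d)//B3LYP-D3(BJ)/def2-SVP in the gas phase. Then comes a 4.7 kcal/mol reaction energy in electronic energy between the separate, relaxed molecules of the two sides at PBE0-D3(BJ)/def2-TZVP//B3LYP-D3(BJ)/def2-SVP in the gas phase. After that the calculation has a 1.9 kcal/mol reaction energy in electronic energy between the separate, relaxed molecules of the two sides at ωB97M-V/def2-TZVP//B3LYP-D3(BJ)/def2-SVP in the gas phase. The line closes with a 0.4 kcal/mol reaction energy in electronic energy between the separate, relaxed molecules of the two sides at ωB97X-D/6-311+G(d,p)//B3LYP-D3(BJ)/def2-SVP in the gas phase.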